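`[Rh+2:4]<-1<-2<-3<-4(<-[cH-]5[cH]1[cH]4[cH]3[cH]52)([O:2]C(C(C)(C)C)=[O:3])<-[n:5]1c(=O)[nH]c(cc1-c1[cH:6]cccc1)-n1nc(cc1C)C`

A: The organic partner is a pyrimidinone, held on Rh4 through its ring nitrogen N5, with a phenyl group on the carbon beside N5 and a dimethylpyrazolyl group on the carbon facing N5 across the ring. Here is the step: `[Rh+2:4]<-1<-2<-3<-4(<-[cH-]5[cH]1[cH]4[cH]3[cH]52)([O:2]C(C(C)(C)C)=[O:3])<-[n:5]1c(=O)[nH]c(cc1-c1[cH:6]cccc1)-n1nc(cc1C)C>>[Rh+2:4]1<-2<-3<-4<-5(<-[O:2]=C(C(C)(C)C)[OH:3])(<-[cH]6[cH-]2[cH]5[cH]3[cH]46)<-[n:5]2c(cc([nH]c2=O)-n2nc(cc2C)C)-c2cccc[c:6]12`

B: The drawing shows a metalation of an aromatic carbon by rhodium, with the proton passed to a bound carboxylate.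

A: Which atoms change partners?

B: By the drawing, Rh4-C6 and H6-O3 form, and C6-H6 breaks. C6 is an ortho carbon of the phenyl group, and the end form closes a five-membered ring through Rh4, N5 and C6.

A: The neural network potential OrbMol v2 yielded the coordinates and energies.

B: What else sits on the metal?

A: The ligands of Rh4 at the start include cyclopentadienyl and pivalate. Pivalate is drawn on Rh4 through O2, with its other oxygen O3 unattached. It is not drawn, but at the start C6 is in contact with Rh4.

B: The forecast came blind: it had the drawing, the type of step and a note on the start, and no number. What did it reason?

A: The forecaster took the metal for a cationic half-sandwich centre held by N5 and by pivalate through O2 alone, with O3 ready as an internal base. It reasoned that the contact between C6 and Rh4 pre-organised the arene, and that a start outside the chelate had already paid most of the cost of opening the carboxylate, which pointed to a modest barrier. The overall charge, it thought, made the metal electrophilic and acidified H6, the tert-butyl group made pivalate a somewhat stronger base, the plain ring left the metal more electrophilic than a permethylated ring would, and the twist into a five-membered metallacycle added some strain. For the product it weighed a strong metal-aryl bond and a new bond from O3 to H6 against the lost C6-H6 bond and the weaker hold on the neutral acid, and it settled on a slightly downhill step. At the saddle point it pictured a concerted, fairly central proton transfer, with the bond from Rh4 to C6 nearly formed and the hydrogen shared between C6 and O3.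

B: Now the calculation. OrbMol v2 was fitted to ωB97M-V/def2-TZVPD; a small network trained at that level on like steps corrected its electronic energies. The whole is a singly charged cation, taken without a counterion. Energies are gas-phase electronic energy, counted from the starting minimum. The step takes a climb of 3.9 kcal/mol to the saddle point. The barrier is that of one initial conformer. The guess for the barrier, 12.0 kcal/mol, was 8.1 kcal/mol too high. The barrier is counted from the form with one free carboxylate arm, not from the chelate. Electronic energies include no zero-point energy, and a hydrogen moves in this step.

A: And the end of the step?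

B: The second minimum sits 17.5 kcal/mol below the first. On end minus start the forecaster said -2.0 kcal/mol, which is 15.5 kcal/mol too high. That leaves 21.4 kcal/mol for the reverse step.

A: What did the geometries give?

B: Rh4-C6 is 2.53 Å in the first minimum, 2.22 Å in the transition structure and 2.03 Å in the second minimum. On Rh4-C6 in the transition structure the forecaster said 2.20 Å, which is 0.02 Å too short. C6-H6 is 1.09 Å in the first minimum and 1.28 Å in the transition structure. On C6-H6 at the saddle point the forecaster said 1.36 Å, which is 0.08 Å too long. At the transition state H6-O3 is 1.41 Å, in the second minimum 0.98 Å. The angle C6-H6-O3 measures 159° in the transition structure. The angle N5-Rh4-C6 is 77° at the saddle point and 78° in the second minimum. The angle O2-Rh4-C6 measures 102° at the transition state.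

A: And the pivalate after the step?

B: It stays on Rh4 as the neutral acid through O2, now its carbonyl oxygen, with the former H6 on O3. In the first minimum Rh4-O2 is 2.02 Å, at the transition state 2.06 Å, in the second minimum 2.14 Å. Rh4-N5 stays at 2.07 Å throughout. The remaining steps of the cycle were not computed.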